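The forecaster's first thought on seeing `C=[CH:9][C@@H:3](N)[C:5](=O)[NH:7]C` was that the change would run through a cramped four-atom loop. The drawing itself says what has to happen. N7, the amide nitrogen that carries the methyl group, is bonded to the carbonyl carbon C5. C5 is bonded to C3, the carbon that bears the free amino group, and C3 is bonded to the vinyl carbon C9. In the step `C=[CH:9][C@@H:3](N)[C:5](=O)[NH:7]C>>N[CH:3]=[C:5]=O.C=[CH:9][NH:7]C` the N7-C9 bond forms, the C3-C9 bond breaks and the N7-C5 bond breaks. The molecule falls into two parts, `N[CH:3]=[C:5]=O` and `C=[CH:9][NH:7]C`. At the transition state the reacting atoms N7, C5, C3 and C9 form a ring of four atoms.

The forecaster reasoned that a nitrogen bridging two carbons across such a small loop would pay a geometric and electronic price. It reasoned that the stabilisation of the amide group would be destroyed on the way. The amino group on C3 was expected to help the developing cumulated product a little, and the methyl group on N7 was expected to keep the nitrogen reactive toward C9. The forecaster judged that these aids would leave the basic penalty in place, so it expected a high barrier of the size it thought usual for shifts of this kind. The forecaster also thought that the products would lie well above the starting amide. From that it inferred that the transition state should look like the products. The old bond from N7 to C5 should then be well stretched, and the new bond from N7 to C9 should be fairly short though still elongated. The forecaster concluded that the transition state would come late on the path.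

Now to the geometry that was found. The new bond comes out with an N7-C9 distance of 1.58 Å at the transition state, against an N7-C9 distance of 1.39 Å at the product end of the path. The blind forecast of 1.80 Å for N7-C9 at the transition state was 0.22 Å too long. The amide bond starts from an N7-C5 distance of 1.37 Å at the reactant end of the path and the saddle point has an N7-C5 distance of 1.56 Å at the transition state. For this second length, the forecast of 2.05 Å for N7-C5 was 0.49 Å too long. The third bond of the set, the carbon-carbon one, has a C3-C9 distance of 1.52 Å at the reactant end of the path and a C3-C9 distance of 1.80 Å at the transition state.

How high is the pass? A word on conventions: energies are given in electronic energy at ωB97M-V/def2-TZVP//B3LYP-D3(BJ)/def2-SVP in the gas phase, unless something else is named, and a barrier is counted from the minimum at the reactant end of the path. The optimised saddle point stands at a barrier of 86.2 kcal/mol in electronic energy above the minimum at the reactant end of the path at ωB97M-V/def2-TZVP//B3LYP-D3(BJ)/def2-SVP in the gas phase. On that height, the blind forecast of 62.0 kcal/mol for the barrier in electronic energy above the minimum at the reactant end of the path at ωB97M-V/def2-TZVP//B3LYP-D3(BJ)/def2-SVP in the gas phase was 24.2 kcal/mol too low. The calculation also finds a 41.4 kcal/mol reaction energy in electronic energy between the minima at the two ends of the path at ωB97M-V/def2-TZVP//B3LYP-D3(BJ)/def2-SVP in the gas phase.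

What remains is how far each bond has come at the top. For this, the bond orders are of Wiberg's kind, in the IAO basis and the charges are IAO charges, at B3LYP-D3(BJ)/def2-SVP. By that count, N7-C9 has covered 69% of the way to its product bond order at the transition state, while C3-C9 has covered 34% of the way to its product bond order and N7-C5 has covered 37% of the way to its product bond order. Across the set, the three forming and breaking bonds have made 47% of their change in bond order on average. As to where the saddle point sits on the path, the blind forecast that the transition state would be late does not hold: this is a central transition state.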